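`C/[N+:6]([CH2-:4])=[CH:9]\C#N.CC(C)(C)[C:7]#[CH:5]`

Two bonds have to be made: C9-C5 forms, and C4-C7 forms. The partners are the ylide `C/[N+:6]([CH2-:4])=[CH:9]\C#N` and the alkyne `CC(C)(C)[C:7]#[CH:5]`. In the ylide, N6 carries the formal positive charge and a methyl group; on one side of it stands the methylene carbon C4 with the formal negative charge, on the other side C9, which bears the cyano group. In the alkyne, C5 is the end that bears hydrogen and C7 is the end that bears the tert-butyl group. The three atoms C4, N6 and C9 thus meet the two alkyne carbons, and a five-membered ring closes in `CC(C)(C)[C:7]1=[CH:5][C@H:9](C#N)[N:6](C)[CH2:4]1`. In that product C5-C7 drops to a double bond as drawn, N6-C9 drops to a single bond, the nitrogen is a neutral amine, and the tert-butyl group stands on the ring carbon next to C4. No bond of either partner breaks outright.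

The saddle point of this step and the minima on both sides of it were optimised at B3LYP-D3(BJ)/def2-SVP in the gas phase. Every other level enters as a single point on those same structures. Two questions are open. How high is the barrier that each level assigns to this ring closure? By how much does each number differ from that of the level that gave the structures?

An energy needs its convention before it can be read: what follows is electronic energy at B3LYP-D3(BJ)/def2-SVP in the gas phase wherever nothing else is named, with each barrier counted from the separated molecules. For the climb to the saddle point the optimisation itself yields a 1.4 kcal/mol barrier in electronic energy above the separated molecules at B3LYP-D3(BJ)/def2-SVP in the gas phase. With the other basis set under the same functional name, the result is a 0.3 kcal/mol barrier in electronic energy above the separated molecules at B3LYP-D3(BJ)/6-31G(d)//B3LYP-D3(BJ)/def2-SVP in the gas phase. Next in the series stands a 2.4 kcal/mol barrier in electronic energy above the separated molecules at PBE0-D3(BJ)/def2-TZVP//B3LYP-D3(BJ)/def2-SVP in the gas phase. The single point that comes next returns a 3.7 kcal/mol barrier in electronic energy above the separated molecules at ωB97M-V/def2-TZVP//B3LYP-D3(BJ)/def2-SVP in the gas phase. The remaining pair of levels shares one functional name, with a 4.0 kcal/mol barrier in electronic energy above the separated molecules at ωB97X-D/6-311+G(d,p)//B3LYP-D3(BJ)/def2-SVP in the gas phase and a 5.2 kcal/mol barrier in electronic energy above the separated molecules at ωB97X-D/def2-TZVP//B3LYP-D3(BJ)/def2-SVP in the gas phase.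

The energy of the ring closure as a whole is a separate matter. At the level of the structures the calculation finds a reaction energy in electronic energy between the separate, relaxed molecules of the two sides at B3LYP-D3(BJ)/def2-SVP in the gas phase that comes to -72.9 kcal/mol. The same functional name with the other basis set has a reaction energy in electronic energy between the separate, relaxed molecules of the two sides at B3LYP-D3(BJ)/6-31G(d)//B3LYP-D3(BJ)/def2-SVP in the gas phase that comes to -75.4 kcal/mol. Then come a reaction energy in electronic energy between the separate, relaxed molecules of the two sides at PBE0-D3(BJ)/def2-TZVP//B3LYP-D3(BJ)/def2-SVP in the gas phase that comes to -77.3 kcal/mol and a reaction energy in electronic energy between the separate, relaxed molecules of the two sides at ωB97M-V/def2-TZVP//B3LYP-D3(BJ)/def2-SVP in the gas phase that comes to -77.5 kcal/mol. The last pair contributes a reaction energy in electronic energy between the separate, relaxed molecules of the two sides at ωB97X-D/6-311+G(d,p)//B3LYP-D3(BJ)/def2-SVP in the gas phase that comes to -77.9 kcal/mol and a reaction energy in electronic energy between the separate, relaxed molecules of the two sides at ωB97X-D/def2-TZVP//B3LYP-D3(BJ)/def2-SVP in the gas phase that comes to -76.1 kcal/mol.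

There remain the shifts of the barrier, taken in the same order of levels. Going from B3LYP-D3(BJ)/def2-SVP to B3LYP-D3(BJ)/6-31G(d)//B3LYP-D3(BJ)/def2-SVP, in electronic energy in the gas phase, lowers the barrier, counted from the separated molecules, by 1.1 kcal/mol. Going from B3LYP-D3(BJ)/def2-SVP to PBE0-D3(BJ)/def2-TZVP//B3LYP-D3(BJ)/def2-SVP, in electronic energy in the gas phase, moves the barrier, counted from the separated molecules, by 1.0 kcal/mol, which counts as about the same. Going from B3LYP-D3(BJ)/def2-SVP to ωB97M-V/def2-TZVP//B3LYP-D3(BJ)/def2-SVP, in electronic energy in the gas phase, raises the barrier, counted from the separated molecules, by 2.3 kcal/mol. Going from B3LYP-D3(BJ)/def2-SVP to ωB97X-D/6-311+G(d,p)//B3LYP-D3(BJ)/def2-SVP, in electronic energy in the gas phase, raises the barrier, counted from the separated molecules, by 2.6 kcal/mol. Going from B3LYP-D3(BJ)/def2-SVP to ωB97X-D/def2-TZVP//B3LYP-D3(BJ)/def2-SVP, in electronic energy in the gas phase, raises the barrier, counted from the separated molecules, by 3.9 kcal/mol.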